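`C=C[C:2]#[N+:4][O-:9].COC(=O)[C:5](CO)=[CH2:7]`

Two bonds have to be made here: C2-C5 forms between the carbon of the nitrile oxide and the substituted carbon of the alkene, and O9-C7 forms between the oxygen of the nitrile oxide and the methylene end of the alkene. In the same step, C5-C7 drops to a single bond, and C2-N4, drawn as a triple bond in the reactant, is drawn as a double bond in the product. N4-O9 is drawn as a single bond on both sides of the reaction. Every atom of the two reactants stands in the product.

The first reactant, `C=C[C:2]#[N+:4][O-:9]`, is a nitrile oxide: C2 is linked to N4, and N4 to O9, with a formal positive charge on N4 and a formal negative charge on O9. The one substituent of this molecule is a vinyl group on C2.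

The second reactant, `COC(=O)[C:5](CO)=[CH2:7]`, is an acrylate ester. Its alkene carbon C5 bears two groups, a hydroxymethyl group and the methyl ester group, and C7 is an unsubstituted methylene carbon.

The product, `C=C[C:2]1=[N:4][O:9][CH2:7][C@@:5]1(CO)C(=O)OC`, is an isoxazoline, a five-membered ring with one nitrogen and one oxygen next to each other. Read around the ring, the atoms run C2, N4, O9, C7, C5 and back to C2, and the drawn structure carries no formal charges. The vinyl group stays on C2, now a ring carbon, with its own double bond drawn intact. C7 is a ring methylene carbon bonded to O9. C5 is a quaternary stereocentre: it holds the hydroxymethyl group and the methyl ester group, both unchanged, along with its two ring neighbours, C2 and C7.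

For this reaction's class there is a card, counted over 48 reactions that we computed ourselves; as drawn, each is a 1,3-dipolar cycloaddition of a nitrile oxide to an alkene, and each has a path that joins its two ends; all of them are computed here along the path that bonds the substituted carbon of the alkene to the carbon end of the dipole, pair a nitrile oxide with a 1,1-disubstituted alkene, and vary in the group on the nitrile oxide's carbon and in the group on the acrylate carbon that bears the ester; the card was counted without this reaction, of which the same holds. The level is ωB97M-V/def2-TZVP//B3LYP-D3(BJ)/def2-SVP in the gas phase, the energies are electronic, and a barrier counts from the separated molecules. On the card the middle eight tenths of the barriers run from 9.2 kcal/mol to 14.7 kcal/mol, around a median of 11.9 kcal/mol: that median is the estimate for this reaction. How far such an estimate carries, the members show: left out in turn and given the median of the others, they are missed by 1.8 kcal/mol on the mean; for 58% of them the estimate lies within two kcal/mol. Calculated, this reaction's barrier is 10.9 kcal/mol. This barrier lies inside the span in which eight of ten of the card's barriers lie. The estimate came out 1.0 kcal/mol too high, a miss smaller than the card's mean error of 1.8 kcal/mol. At the saddle point, for C2-C5 eight of ten of the card's reactions have 2.20 Å to 2.29 Å; their median, the estimate, is 2.24 Å, and the calculation gives 2.27 Å, 0.03 Å from it; for O9-C7 eight of ten of the card's reactions have 2.11 Å to 2.25 Å; their median, the estimate, is 2.20 Å, and the calculation gives 2.12 Å, 0.08 Å from it. Which of the two forming bonds is the longer, the estimate has right: C2-C5. As judged by how far its bonds have changed, the saddle point is early.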